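Which bonds have to be made and broken in this reaction, `C/[C:7](=[CH:2]/[CH:5]=[N:6]/CC#N)[O:1][SiH:8](C)C>>C[C:7](/[CH:2]=[CH:5]\[N:6](CC#N)[SiH:8](C)C)=[O:1]`? You have to make N6-Si8, and you have to break O1-Si8. The step drawn here, read from left to right, is a 1,5-shift of a silyl group from oxygen to nitrogen.

Start on the left. What have you got? An open chain, a silyl enol ether that carries an imine: O1 is joined to C7, C7 also bears a methyl group and has its double bond to C2, C2 is joined to C5, and C5 has its double bond to N6. What hangs on N6? A cyanomethyl group, its one substituent beyond C5. Si8 carries one hydrogen and two methyl groups, and O1 is its fourth partner.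

Now go to the right. You are looking at a methyl ketone: C7-O1 rises to a double bond, and O1 has no partner beyond C7. The links along the chain change as well: C2-C7 drops to a single bond, C5-C2 rises to a double bond, and N6-C5 drops to a single bond. And N6? It has three partners on this side: C5, the cyanomethyl group and Si8.

Each reaction energy is taken between the reactant and the product, each at its lowest located minimum; the energies are electronic, in the gas phase; only the level of the energy changes: the geometries are those of B3LYP-D3(BJ)/def2-SVP. From M06-2X/def2-TZVP to ωB97M-V/def2-TZVP this step's reaction energy goes from 2.4 kcal/mol to 0.5 kcal/mol, a shift of -1.9 kcal/mol. Over 66 counted steps of this class, the median shift is -1.4 kcal/mol, with eight of ten between -2.1 kcal/mol and -0.7 kcal/mol; among those counted, this step lies inside that span. Given a further step of the class, the reaction energy at ωB97M-V/def2-TZVP is estimated as the one at M06-2X/def2-TZVP less 1.4 kcal/mol; the margin is 0.7 kcal/mol, as far as that span reaches from the median; that margin is on the change of level alone. Worked on this step, 2.4 kcal/mol less 1.4 kcal/mol makes 1.0 kcal/mol; the value computed at ωB97M-V/def2-TZVP is 0.5 kcal/mol, a gap of 0.5 kcal/mol, inside the margin.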